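`CC(=O)N(C)[C:8](=[CH2:7])[CH-:9][N+:6]#[C:4]C`

A methyl group on C4 and an amide nitrogen on C8 are the substituents on the five-atom chain C4, N6, C9, C8, C7 in the reaction `CC(=O)N(C)[C:8](=[CH2:7])[CH-:9][N+:6]#[C:4]C>>CC(=O)N(C)[C:8]1=[CH:9][N:6]=[C:4](C)[CH2:7]1`. The step drawn here, read from left to right, is a 1,5-electrocyclisation of a C-vinyl nitrile ylide. The amide nitrogen carries a methyl group and an acetyl group besides its bond to C8. At one end of the chain stands C7, a methylene carbon joined to C8 by a double bond, with two hydrogens and no other substituent. C8 has three bonded neighbours: C7, C9 and the amide nitrogen. C9 bears one hydrogen and the formal negative charge, and single bonds join it to C8 and to N6. N6 bears the formal positive charge and has no substituent beyond the chain; it is joined to C9 and, by a triple bond, to C4. At the other end, C4 has two bonded partners, N6 and its methyl group, and it carries no hydrogen. The two formal charges stand on neighbouring atoms, C9 and N6, and the molecule as a whole is neutral. The two ends of the chain, C4 and C7, are the atoms that become bonded: C4-C7 forms, and no bond breaks. C8-C7 drops to a single bond, C9-C8 rises to a double bond, and C4-N6 drops from a triple to a double bond. The new five-membered ring of `CC(=O)N(C)[C:8]1=[CH:9][N:6]=[C:4](C)[CH2:7]1` holds N6 as its one nitrogen, carries no formal charge, and has C7 as a methylene group between C4 and C8. The geometries come from B3LYP-D3(BJ)/def2-SVP; the barriers, electronic energies in the gas phase, count from the reactant at its lowest located minimum. -2.6 kcal/mol: by so much this step's barrier moves from B3LYP-D3(BJ)/def2-SVP, 11.1 kcal/mol, to ωB97M-V/def2-TZVP, 8.5 kcal/mol. The class's own record, 39 steps computed alike: a median move of -2.7 kcal/mol, eight of ten from -3.3 kcal/mol to -2.3 kcal/mol: this step lies inside that span. For a next step of this class computed alike: add the class's median to the barrier at B3LYP-D3(BJ)/def2-SVP and allow for 0.6 kcal/mol: in eight of ten or more of these steps the sum lay that near the barrier at ωB97M-V/def2-TZVP. This step's own sum, 8.4 kcal/mol, misses its barrier at ωB97M-V/def2-TZVP by 0.1 kcal/mol: within the allowance; without the median added the miss is 2.6 kcal/mol; this step is itself among the 39 steps counted.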